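Before any figure for this step is trusted, what does the drawing itself say? Here is the step as drawn: `CCC[C:8]1=[C:3](C(F)(F)F)[CH2:9][S:4](=O)(=O)[CH2:7]1>>CCC[C:8]([C:3](C(F)(F)F)=[CH2:9])=[CH2:7].O=[S:4]=O`. The five-membered ring on the left holds S4, which carries two oxygens, and S4 is bonded to two methylene carbons, C9 and C7. C9 is bonded to C3, which bears the trifluoromethyl group. C7 is bonded to C8, which bears the propyl group. C3 and C8 share the ring's double bond. On the right, S4 has left with its oxygens as `O=[S:4]=O`, and the carbon skeleton remains as `[CH2:7]=[C:8](CCC)[C:3](=[CH2:9])C(F)(F)F`. C9-S4 breaks and C7-S4 breaks. C9-C3 rises to a double bond, C8-C7 rises to a double bond, and C3-C8 drops to a single bond.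

The step drawn here, read from left to right, is a cheletropic loss of sulfur dioxide from a 3-sulfolene to a diene.

The saddle point of this step and the minima on both sides were optimised at B3LYP-D3(BJ)/def2-SVP, and each other level named below is a single point on those geometries. A sceptic has several things to ask. How high is the barrier at the level that found the geometry? What is the figure with the dispersion term removed? What do the other levels give on these geometries? How do the two sides of the step stand in energy at each of them? And what separates each level from the geometry's own?

What follows is electronic energy at B3LYP-D3(BJ)/def2-SVP in the gas phase wherever nothing else is named, with each barrier counted from the reactant at its lowest located minimum. For the saddle point the calculation finds a 21.3 kcal/mol barrier in electronic energy above the reactant at its lowest located minimum at B3LYP-D3(BJ)/def2-SVP in the gas phase. Remove the dispersion term, keep the rest, and the figure is a 20.5 kcal/mol barrier in electronic energy above the reactant at its lowest located minimum at B3LYP/def2-SVP//B3LYP-D3(BJ)/def2-SVP in the gas phase. Now keep the dispersion term and change the basis set: the calculation has a 26.4 kcal/mol barrier in electronic energy above the reactant at its lowest located minimum at B3LYP-D3(BJ)/def2-TZVP//B3LYP-D3(BJ)/def2-SVP in the gas phase. Three other levels share that basis set, each with a functional of its own. The first of them gives a 32.7 kcal/mol barrier in electronic energy above the reactant at its lowest located minimum at M06-2X/def2-TZVP//B3LYP-D3(BJ)/def2-SVP in the gas phase. The second gives a 34.1 kcal/mol barrier in electronic energy above the reactant at its lowest located minimum at PBE0-D3(BJ)/def2-TZVP//B3LYP-D3(BJ)/def2-SVP in the gas phase. The third gives a 35.0 kcal/mol barrier in electronic energy above the reactant at its lowest located minimum at ωB97M-V/def2-TZVP//B3LYP-D3(BJ)/def2-SVP in the gas phase.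

And the two sides of the step, taken as separate molecules? For the same six levels, in the same order, the computed values open with a 10.1 kcal/mol reaction energy in electronic energy between the separate, relaxed molecules of the two sides at B3LYP-D3(BJ)/def2-SVP in the gas phase and a 2.8 kcal/mol reaction energy in electronic energy between the separate, relaxed molecules of the two sides at B3LYP/def2-SVP//B3LYP-D3(BJ)/def2-SVP in the gas phase. Next comes a 14.4 kcal/mol reaction energy in electronic energy between the separate, relaxed molecules of the two sides at B3LYP-D3(BJ)/def2-TZVP//B3LYP-D3(BJ)/def2-SVP in the gas phase. The remaining three are a 17.4 kcal/mol reaction energy in electronic energy between the separate, relaxed molecules of the two sides at M06-2X/def2-TZVP//B3LYP-D3(BJ)/def2-SVP in the gas phase, a 26.6 kcal/mol reaction energy in electronic energy between the separate, relaxed molecules of the two sides at PBE0-D3(BJ)/def2-TZVP//B3LYP-D3(BJ)/def2-SVP in the gas phase and an 18.4 kcal/mol reaction energy in electronic energy between the separate, relaxed molecules of the two sides at ωB97M-V/def2-TZVP//B3LYP-D3(BJ)/def2-SVP in the gas phase.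

What remains is the size of each shift in the barrier, and the dispersion term has to be asked about on its own. At B3LYP-D3(BJ)/def2-SVP, in electronic energy, the D3(BJ) dispersion term moves the barrier, counted from the reactant at its lowest located minimum, by 0.8 kcal/mol, which counts as about the same. With the basis set changed, set against B3LYP-D3(BJ)/def2-SVP, B3LYP-D3(BJ)/def2-TZVP//B3LYP-D3(BJ)/def2-SVP raises the barrier, counted from the reactant at its lowest located minimum, by 5.1 kcal/mol, both in electronic energy in the gas phase. Turning to the other functionals, set against B3LYP-D3(BJ)/def2-SVP, M06-2X/def2-TZVP//B3LYP-D3(BJ)/def2-SVP raises the barrier, counted from the reactant at its lowest located minimum, by 11.4 kcal/mol, both in electronic energy in the gas phase. Next, set against B3LYP-D3(BJ)/def2-SVP, PBE0-D3(BJ)/def2-TZVP//B3LYP-D3(BJ)/def2-SVP raises the barrier, counted from the reactant at its lowest located minimum, by 12.8 kcal/mol, both in electronic energy in the gas phase. The final entry in this order is the third of them: set against B3LYP-D3(BJ)/def2-SVP, ωB97M-V/def2-TZVP//B3LYP-D3(BJ)/def2-SVP raises the barrier, counted from the reactant at its lowest located minimum, by 13.7 kcal/mol, both in electronic energy in the gas phase.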